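The bonds to deal with in `C/C(c1ccccn1)=[C:8]1\[CH2:7][C:2](=O)[O:9]1>>CC(c1ccccn1)=[C:8]=[CH2:7].O=[C:2]=[O:9]` are C7-C2 and O9-C8, and both of them break. The step drawn here, read from left to right, is a loss of carbon dioxide from a 4-alkylidene beta-lactone to an allene.

The starting material carries a four-membered lactone ring made of C2, C7, C8 and O9. C2 is the carbonyl carbon: besides its carbonyl oxygen it is joined to the ring oxygen O9 and to the methylene carbon C7. O9 links C2 to C8, as the ester oxygen of the lactone. C8 bears no hydrogen. Its third partner, beyond C7 and O9, is an alkene carbon outside the ring, held to C8 by a double bond, and that alkene carbon bears a methyl group and a pyridine ring, attached through the carbon next to the pyridine nitrogen. Two molecules come out of the step. In the allene `[CH2:7]=[C:8]=C(C)c1ccccn1`, C7-C8 rises to a double bond: C8 now bears two double bonds and nothing else, and C7 is a terminal methylene end. In carbon dioxide, `O=[C:2]=[O:9]`, C2-O9 rises to a double bond, and C2 bears two oxygens and no carbon.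

Measured from the reactant at its lowest located minimum, the two barriers share one level, B3LYP-D3(BJ)/def2-SVP, which also gave geometries and harmonic frequencies; the gas counts as ideal, 1 atm, 298.15 K; in this class one molecule passes through the saddle point. Zero-point energy, thermal enthalpy and entropy all change on the way up; the first two changes, and minus the temperature times the third, make the electronic barrier a free energy of activation. This step has an electronic barrier of 47.8 kcal/mol; in free energy it stands at 43.8 kcal/mol: a correction of -4.0 kcal/mol. One molecule keeps its translation and nearly all its rotation: the entropy term alone comes to -1.6 kcal/mol. Among 60 steps of this class the correction runs from -4.5 kcal/mol to -3.1 kcal/mol in four cases of five, with -3.9 kcal/mol as its median; the step told here lies inside that range. A margin of 0.8 kcal/mol around the electronic barrier less 3.9 kcal/mol took in at least four in five of these steps: keep it for a further step. 47.8 kcal/mol less 3.9 kcal/mol leaves 43.9 kcal/mol; computed: 43.8 kcal/mol; the gap, 0.1 kcal/mol, lies inside the margin.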